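Groups first, as drawn in `C[O:1][C@@:4](C)(N)[CH2:6][NH2:5]>>C[O:1][CH2:6][C:4](C)(N)[NH2:5]`: C4 carries the methoxy oxygen O1, a methyl group, an unlabelled amino group and the methylene carbon C6, and C6 carries the amino nitrogen N5 as well as two hydrogens. A carbon-nitrogen bond forms, a carbon-oxygen bond forms, a carbon-nitrogen bond breaks and a carbon-oxygen bond breaks: this step and the other members of its class, steps that start from one molecule, taken from two public data sets and computed anew, share this pattern of bonds. The class takes in which changing bonds share an atom and leaves out all else in a structure; in size the members go up to 10 non-hydrogen atoms. The reactant is one open-chain molecule with an ether oxygen and two primary amino groups, one on C4 and one at the end of the chain on C6. C4 bears no hydrogen; it is a stereocentre with four different groups, and the drawing gives it a defined configuration. Two bonds break: C4-O1 is lost, which takes the methoxy group off C4, and C6-N5 breaks at the methylene end. Two bonds form: C4-N5 is a new bond and C6-O1 is a new bond. At the saddle point the reacting atoms O1, C4, C6 and N5 form a ring of four atoms. The product is an isomer of the reactant: the methoxy group now sits on the methylene carbon C6, and C4 now bears two amino groups, with no stereo mark in the drawing. Electronic energies in the gas phase, barriers from the minimum at the reactant end of the path; both levels on geometries from B3LYP-D3(BJ)/def2-SVP. 78.0 kcal/mol at B3LYP-D3(BJ)/def2-SVP, 79.3 kcal/mol at ωB97M-V/def2-TZVP: this step's barrier moves by +1.3 kcal/mol between the two. Eight of ten of the 107 steps of its class computed alike show a move between -1.9 kcal/mol and +6.9 kcal/mol, with a median of +1.4 kcal/mol: this step lies inside that span. The class moves by +1.4 kcal/mol in the median, by less than its allowance; on a single step the median may help or not; the barrier at ωB97M-V/def2-TZVP of a next step computed alike is estimated by its barrier at B3LYP-D3(BJ)/def2-SVP with the class's median added, give or take 5.5 kcal/mol: in the class itself that held for eight of ten or more of the steps. This step's own barriers, 78.0 kcal/mol at B3LYP-D3(BJ)/def2-SVP and 79.3 kcal/mol at ωB97M-V/def2-TZVP, differ by 1.3 kcal/mol; adding the median gives 79.4 kcal/mol and leaves 0.1 kcal/mol: within the allowance. This step is itself among the 107 steps counted.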